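What are the barrier, the lengths of the two changing bonds at the transition state and the position of that transition state for the step below?

The forecaster could see the structures, the bonds that change, the level and the medium; it could see no number of the calculation. The step as drawn is `CNC(=O)c1c[cH:9][cH:4][cH:2][c:3]1[O:6][CH2:5][CH:8]=[CH2:11]>>CNC(=O)C1=C[CH:9]=[CH:4][C@H:2]([CH2:11][CH:8]=[CH2:5])[C:3]1=[O:6]`. As drawn, from left to right, this step is a Claisen-type [3,3]-sigmatropic rearrangement of an allyl vinyl or allyl aryl ether, sulfide or amine.

In the reactant, O6 joins the ring carbon C3 to the chain C5, C8, C11, whose double bond lies between C8 and C11. C2 is the ring carbon next to C3 and carries a hydrogen, and the other ring neighbour of C3 carries the amide group. C2-C11 forms and O6-C5 breaks. C3-O6 rises to a double bond, C5-C8 rises to a double bond and C8-C11 drops to a single bond. C2 ends as a saturated ring carbon bearing the chain through C11, and C5 ends as the methylene end of the new double bond. The six-membered ring stays six-membered, now with a ketone at C3. The transition state in question is the boat form, with six of the eight labelled atoms in its ring.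

The forecaster reasoned that the benzene ring must give up its stabilization in this step. It reasoned that the boat arrangement would add a further cost. It argued that the hydrogen on the amide nitrogen could hold O6 in the reactant. It guessed a figure for the barrier from these points. The forecaster expected a loose transition state with C2-C11 long and O6-C5 stretched. Bond making and bond breaking should both stand at mid-course, and the transition state should be central.

Unless the sentence names something else, read every energy as free energy (low modes after Grimme, 1 M) at ωB97M-V/def2-TZVP on geometries from B3LYP-D3(BJ)/def2-SVP in the gas phase and every barrier as measured from the minimum at the reactant end of the path. Does the medium move the climb? At B3LYP-D3(BJ)/def2-SVP, in electronic energy, a conductor-like polarizable continuum model of acetonitrile in place of the gas phase lowers the barrier, counted from the reactant at its lowest located minimum, by 1.3 kcal/mol. For the other medium, at B3LYP-D3(BJ)/def2-SVP, in electronic energy, a conductor-like polarizable continuum model of toluene in place of the gas phase moves the barrier, counted from the reactant at its lowest located minimum, by 0.7 kcal/mol: the two values count as about the same. For the height of the climb itself, level after level on the same structures (the saddle point and the minima on both sides, from B3LYP-D3(BJ)/def2-SVP), the barrier in free energy (low modes after Grimme, 1 M) above the minimum at the reactant end of the path in the gas phase reads 30.8 kcal/mol at B3LYP-D3(BJ)/def2-SVP, 39.0 kcal/mol at M06-2X/6-311+G(d,p), 40.1 kcal/mol at M06-2X/def2-TZVP, 33.2 kcal/mol at PBE0-D3(BJ)/def2-TZVP and 38.5 kcal/mol at ωB97M-V/def2-TZVP. The blind forecast of 37.0 kcal/mol for the barrier in free energy (low modes after Grimme, 1 M) above the minimum at the reactant end of the path at ωB97M-V/def2-TZVP//B3LYP-D3(BJ)/def2-SVP in the gas phase lies 1.5 kcal/mol under the calculated value and counts as a hit. The calculation adds a 5.8 kcal/mol reaction energy between the minima at the two ends of the path, in free energy (low modes after Grimme, 1 M) at ωB97M-V/def2-TZVP//B3LYP-D3(BJ)/def2-SVP in the gas phase.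

Now the geometry. The product carries C2-C11 measuring 1.57 Å at the product end of the path, and the saddle point has C2-C11 measuring 2.33 Å at the transition state. The forecast of 2.25 Å for C2-C11 is 0.08 Å shorter than the calculated value and counts as a hit. The reactant carries O6-C5 measuring 1.42 Å at the reactant end of the path, and the saddle point has O6-C5 measuring 2.25 Å at the transition state. For the breaking bond, the forecast of 1.95 Å for O6-C5 is 0.30 Å shorter than the calculated value.

How far has the electronic change gone? The bond orders are of Wiberg's kind, in the IAO basis and the charges are IAO charges, at B3LYP-D3(BJ)/def2-SVP. The saddle point carries C2-C11 with a bond order of 0.31 at the transition state and O6-C5 with a bond order of 0.23. Around them stand C3-O6 with a bond order of 1.43, C5-C8 with a bond order of 1.53 and C8-C11 with a bond order of 1.44. The oxygen shows O6 with a charge of -0.33 e at the reactant end of the path and O6 with a charge of -0.47 e at the transition state. The departing carbon shows C5 with a charge of -0.04 e at the reactant end of the path and C5 with a charge of -0.16 e at the transition state.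

The path runs in one stage, and along the path O6-C5 changes before C2-C11. In terms of progress, C2-C11 has covered 33% of the way to its product bond order at the transition state. For the breaking bond, the calculation has it that O6-C5 has covered 75% of the way to its product bond order. Against the forecaster's guess that both would stand at mid-course, bond making falls short of that point and bond breaking is past it. The two forming and breaking bonds have made 54% of their change in bond order on average. As to the position of the saddle point on the path, the blind forecast that the transition state would be central holds: this is a central transition state.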